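`CO/C=C(F)/[CH:4]=[CH:3]\[CH:9]=[CH:2]/[CH3:5]`

Reminder for later, on this one step. C5 is a methyl carbon on C2, and H5 is one of its hydrogens. C4 sits next to the carbon that bears the fluorine, and that carbon is double-bonded to a carbon with a methoxy group.

Drawn out, the step is `CO/C=C(F)/[CH:4]=[CH:3]\[CH:9]=[CH:2]/[CH3:5]>>CO/C=C(\F)[CH2:4]/[CH:3]=[CH:9]\[CH:2]=[CH2:5]`.

The step drawn here, read from left to right, is a [1,5]-sigmatropic hydrogen shift.

The H5-C5 bond breaks and the H5-C4 bond forms. In the drawing, C5-C2 and C9-C3 rise to double bonds, while C2-C9 and C3-C4 drop to single bonds.

From the structures, the forecaster reasoned that the main cost would lie in stretching the carbon-hydrogen bond partway while the pi system reorganized. The forecaster thought that the fluorine and the methoxy-bearing vinyl group would offer little help. The forecaster judged the methyl group at C5 to be a poor hydrogen donor. The forecaster assumed that the reactant would rest in an extended form and would need an s-cis arrangement to bring C5 close to C4, at an extra cost. The forecaster concluded that the barrier would sit somewhat above that of the unsubstituted parent shift. For the overall energy, the step was expected to cost energy. The forecaster reasoned that the product would lose one unit of conjugation and would trade an internal methyl-bearing double bond for a terminal one.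

Now for the energies. Unless something else is named, an energy here is an electronic energy at ωB97M-V/def2-TZVP on geometries from B3LYP-D3(BJ)/def2-SVP in the gas phase, and a barrier is counted from the reactant at its lowest located minimum.

The climb to the saddle point comes out as a barrier of 41.3 kcal/mol in electronic energy above the reactant at its lowest located minimum at ωB97M-V/def2-TZVP//B3LYP-D3(BJ)/def2-SVP in the gas phase. As to the height, the blind forecast of 38.0 kcal/mol for the barrier in electronic energy above the reactant at its lowest located minimum at ωB97M-V/def2-TZVP//B3LYP-D3(BJ)/def2-SVP in the gas phase lies 3.3 kcal/mol under the calculated value.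

Next on the ladder of energy kinds comes a barrier of 38.2 kcal/mol in electronic energy with zero-point energy above the reactant at its lowest located minimum at ωB97M-V/def2-TZVP//B3LYP-D3(BJ)/def2-SVP in the gas phase. The enthalpy rung is a barrier of 37.4 kcal/mol in enthalpy above the reactant at its lowest located minimum at ωB97M-V/def2-TZVP//B3LYP-D3(BJ)/def2-SVP in the gas phase.

The free energy of activation is the difference in free energy between the transition state and the reactant, at a chosen temperature and standard state. For this step the calculation has a barrier of 39.5 kcal/mol in free energy (harmonic, 1 atm) above the reactant at its lowest located minimum at ωB97M-V/def2-TZVP//B3LYP-D3(BJ)/def2-SVP in the gas phase. Changing the standard state gives a barrier of 39.5 kcal/mol in free energy (harmonic, 1 M) above the reactant at its lowest located minimum at ωB97M-V/def2-TZVP//B3LYP-D3(BJ)/def2-SVP in the gas phase. The low-mode treatment gives a barrier of 39.2 kcal/mol in free energy (low modes after Grimme, 1 atm) above the reactant at its lowest located minimum at ωB97M-V/def2-TZVP//B3LYP-D3(BJ)/def2-SVP in the gas phase. Its partner at the other standard state is a barrier of 39.2 kcal/mol in free energy (low modes after Grimme, 1 M) above the reactant at its lowest located minimum at ωB97M-V/def2-TZVP//B3LYP-D3(BJ)/def2-SVP in the gas phase.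

Then the question of where the count starts. The lowest minimum of the reactant is one zero, and the end of the path is another. That second zero gives a barrier of 37.8 kcal/mol in electronic energy above the minimum at the reactant end of the path at ωB97M-V/def2-TZVP//B3LYP-D3(BJ)/def2-SVP in the gas phase.

Last, where the step leads. The path ends with a reaction energy in electronic energy between the minima at the two ends of the path at ωB97M-V/def2-TZVP//B3LYP-D3(BJ)/def2-SVP in the gas phase that comes to 1.9 kcal/mol. A second figure is a reaction energy in electronic energy between the minima at the two ends of the path at B3LYP-D3(BJ)/def2-SVP in the gas phase that comes to 4.5 kcal/mol. A third is a reaction energy in electronic energy between the separate, relaxed molecules of the two sides at ωB97M-V/def2-TZVP//B3LYP-D3(BJ)/def2-SVP in the gas phase that comes to 3.9 kcal/mol. The blind forecast of 6.0 kcal/mol for the reaction energy in electronic energy between the separate, relaxed molecules of the two sides at ωB97M-V/def2-TZVP//B3LYP-D3(BJ)/def2-SVP in the gas phase lies 2.1 kcal/mol over the calculated value.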